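In `[CH:5]#[N+:9][NH-:8].C/[CH:7]=[CH:2]/C=O>>C[C@H:7]1[CH:5]=[N:9][NH:8][C@@H:2]1C=O`, the bonds that have to be made are C5-C7 and N8-C2, and none of the bonds of the two reactants has to be broken outright. What the drawing asks of the existing bonds is a change of order: C5-N9 drops to a double bond and C7-C2 drops to a single bond. The step drawn here, read from left to right, is a 1,3-dipolar cycloaddition of a nitrile imine to an alkene.

The nitrile imine `[CH:5]#[N+:9][NH-:8]` is a chain of three heavy atoms, C5, N9 and N8. C5 bears one hydrogen and is joined to N9 by a triple bond; N9 bears no hydrogen and carries a formal positive charge; N8 bears one hydrogen and carries a formal negative charge. N9-N8 is drawn as a single bond in the reactant and in the product. The alkene `C/[CH:7]=[CH:2]/C=O` is an unsaturated aldehyde of four carbons, drawn as the trans isomer, and its double bond joins C7 and C2. C7 bears a methyl group and one hydrogen; C2 bears one hydrogen and the formyl group, whose carbon is bonded directly to C2. Each end of the three-atom chain meets one alkene carbon: C5 bonds to the methyl-bearing C7, and N8 bonds to the formyl-bearing C2.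

The product `C[C@H:7]1[CH:5]=[N:9][NH:8][C@@H:2]1C=O` is a five-membered ring of C7, C5, N9, N8 and C2, closed by those two new bonds. Around the ring, C5 bears one hydrogen and has a double bond to N9; N8 bears its hydrogen and stands between N9 and C2; C2 carries the formyl group; C7 carries the methyl group. The methyl group and the formyl group stand on the same atoms as in the alkene. The formal charges on N9 and N8 are absent from the drawn product. C7 and C2 are stereocentres there, each with one hydrogen, and they are joined in the ring by a single bond. At the saddle point of this step, the reacting atoms C5, N9, N8, C2 and C7 form a ring of five atoms, and the carbonyl of the formyl group is s-cis to the reacting C7-C2 double bond.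

How far a bond has come means the share that it has made of its change in Wiberg bond order between the path's two ends; energies are electronic, at B3LYP-D3(BJ)/def2-SVP, in the gas phase, counted from the complex of the two partners. 8.8 kcal/mol up to the saddle point, -48.3 kcal/mol from end to end of the path. The saddle point in numbers: C5-C7 2.20 Å (bond order 0.31) and N8-C2 2.60 Å (bond order 0.15). 23%: so far, on the mean, the two forming bonds have come at the saddle point; over 273 steps of the class, computed alike, the median is 23%, and the middle eight tenths run from 19% to 26%: this step lies inside that span. Halved at the median of their reaction energies, -56.0 kcal/mol, these steps show a median of 22% at the saddle points of the more downhill half and of 25% in the other half: in this class the bonds have come less far at the saddle points of the more downhill steps; this step is of the less downhill half. Taken class by class, 87 classes computed alike: the classes' saddle points lie at a median of 27% in the third with the most downhill median reaction energies (-107.9 kcal/mol to -31.5 kcal/mol), 39% in the middle third, 51% in the third at the uphill end (-9.5 kcal/mol to +39.7 kcal/mol); this step's class, at -56.0 kcal/mol, belongs to the first third; for related steps textbooks know this direction, the more downhill the earlier the saddle point, as the Hammond postulate. A next step of this step's class has 4 points to allow for around the class's median: eight of ten or more of its steps keep within that; less far the more downhill that next step is. For steps of this kind the more reliable ωB97M-V/def2-TZVP puts the reaction energy about 7 kcal/mol lower than B3LYP-D3(BJ)/def2-SVP does, which would make it about -55 kcal/mol for this step. At ωB97M-V/def2-TZVP the median reaction energy for this step's class would be about -63 kcal/mol in place of -56.0 kcal/mol.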